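At the reactant end of the path stand two molecules, the nitrone and the alkyne, each with all its bonds as drawn on the left: `CC/[CH:8]=[N+:7](/C)[O-:9].C[C:5]#[C:3]CO>>CC[C@H:8]1[N:7](C)[O:9][C:5](C)=[C:3]1CO`. The step drawn here, read from left to right, is a 1,3-dipolar cycloaddition of a nitrone to an alkyne.

On the left, C8 carries an ethyl group and one hydrogen and is double-bonded to N7. N7 carries a methyl group and O9, with a formal positive charge on N7 and a formal negative charge on O9. In the alkyne, C3 and C5 share a triple bond; C5 carries a methyl group and C3 a hydroxymethyl group. Two bonds must form, C8-C3 and O9-C5. On the right, C8-N7 drops to a single bond and C3-C5 is a double bond, with C5 bearing its methyl group and C3 its hydroxymethyl group. The ring drawn there holds five atoms: C8, N7, O9, C5 and C3.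

Two conventions hold for all that comes. The setting, unless another is named: electronic energy, B3LYP-D3(BJ)/def2-SVP, the gas phase, with a barrier measured from the complex of the two partners. By bond order is meant the Wiberg bond order in the IAO basis.

The atoms to watch are the two pairs that must join, C8 with C3 and O9 with C5. Where do these atoms stand at the opening of the stretch in which the bonds change, and what is the energy there? Once 1% of the stretch of the path in which the bonds change lies behind, the electronic energy at B3LYP-D3(BJ)/def2-SVP in the gas phase has come to 8.6 kcal/mol above the complex of the two partners; C8-C3 measures 2.67 Å (bond order 0.05), O9-C5 measures 2.55 Å (0.06).

Where on that stretch does the transition state lie? The transition state is reached at 41% of the stretch of the path in which the bonds change.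

How far have the two forming bonds come there? The two forming bonds have made 30% of their change in bond order at the transition state, on average: by that measure (under 40% early, over 60% late) it is early; where it lies on the way, in per cent of the stretch, is another measure.

How high does the energy stand at the transition state? The climb comes out as a 16.9 kcal/mol barrier above the complex of the two partners, in electronic energy at B3LYP-D3(BJ)/def2-SVP in the gas phase. Beside it, the calculation gives a 19.5 kcal/mol barrier above the complex of the two partners, in electronic energy at ωB97M-V/def2-TZVP//B3LYP-D3(BJ)/def2-SVP in the gas phase. The path has a single stage.

In the ring on the right, C8 is bonded to N7 and C3, and O9 to N7 and C5. What lengths and bond orders do C8-C3 and O9-C5 show further along the stretch, and where has the energy come to by then? Once 73% of the stretch of the path in which the bonds change lies behind, the electronic energy at B3LYP-D3(BJ)/def2-SVP in the gas phase has come to 1.3 kcal/mol below the complex of the two partners; C8-C3 measures 1.78 Å (bond order 0.79), O9-C5 measures 1.78 Å (0.71). The path goes on beyond the point at 73% of that stretch: the energy there is still 40.8 kcal/mol above the minimum at the product end of the path. The step comes to a reaction energy of -42.1 kcal/mol between the minima at the two ends of the path, in electronic energy at B3LYP-D3(BJ)/def2-SVP in the gas phase.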